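Study notes, one saddle point at several levels. `CO/[CH:3]=[CH:6]/[C:9](Cl)=[CH:1]\[CH3:2]>>CO[CH2:3]/[CH:6]=[C:9](/Cl)[CH:1]=[CH2:2]`. Reading the drawing: C3 carries the methoxy group and is doubly bonded to C6. C6 is joined to C9, which carries the chlorine. C9 is doubly bonded to C1, and C1 is joined to C2, the methyl carbon that holds H2. The chain of five carbons therefore has the chlorine at its middle, the methoxy group at one end and the methyl group at the other.

Comparing the two sides, H2-C2 breaks and H2-C3 forms. C2-C1 rises to a double bond, and C9-C6 does too. C1-C9 and C6-C3 each drop to a single bond. The product ends in a methylene at C2, and C3 is now a methylene carrying the methoxy group.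

The step drawn here, read from left to right, is a [1,5]-sigmatropic hydrogen shift.

The saddle point and the minima on both sides come from optimisation at B3LYP-D3(BJ)/def2-SVP, and every other level here is a single point on those structures. Open questions: how high is the barrier at the geometry's own level, what is the reaction energy, and how far does each number differ from level to level?

For the energies, what follows is electronic energy at B3LYP-D3(BJ)/def2-SVP in the gas phase, with each barrier counted from the reactant at its lowest located minimum, wherever nothing else is named.

On the optimised structures, the calculation gives a barrier that comes to 41.1 kcal/mol above the reactant at its lowest located minimum, in electronic energy at B3LYP-D3(BJ)/def2-SVP in the gas phase. The step as a whole comes with a reaction energy that comes to 9.1 kcal/mol between the reactant and the product, each at its lowest located minimum, in electronic energy at B3LYP-D3(BJ)/def2-SVP in the gas phase.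

Next on those geometries comes a barrier that comes to 39.9 kcal/mol above the reactant at its lowest located minimum, in electronic energy at PBE0-D3(BJ)/def2-SVP//B3LYP-D3(BJ)/def2-SVP in the gas phase. For the overall step, the entry to note is a reaction energy that comes to 10.0 kcal/mol between the reactant and the product, each at its lowest located minimum, in electronic energy at PBE0-D3(BJ)/def2-SVP//B3LYP-D3(BJ)/def2-SVP in the gas phase. Set against B3LYP-D3(BJ)/def2-SVP, PBE0-D3(BJ)/def2-SVP//B3LYP-D3(BJ)/def2-SVP lowers the barrier, counted from the reactant at its lowest located minimum, by 1.2 kcal/mol; both barriers are in electronic energy in the gas phase.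

Another single point on the same geometries yields a barrier that comes to 43.3 kcal/mol above the reactant at its lowest located minimum, in electronic energy at M06-2X/6-311+G(d,p)//B3LYP-D3(BJ)/def2-SVP in the gas phase. The two ends of the step are separated by a reaction energy that comes to 8.0 kcal/mol between the reactant and the product, each at its lowest located minimum, in electronic energy at M06-2X/6-311+G(d,p)//B3LYP-D3(BJ)/def2-SVP in the gas phase. Set against B3LYP-D3(BJ)/def2-SVP, M06-2X/6-311+G(d,p)//B3LYP-D3(BJ)/def2-SVP raises the barrier, counted from the reactant at its lowest located minimum, by 2.2 kcal/mol; both barriers are in electronic energy in the gas phase.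

The next single point on those geometries yields a barrier that comes to 44.0 kcal/mol above the reactant at its lowest located minimum, in electronic energy at M06-2X/def2-TZVP//B3LYP-D3(BJ)/def2-SVP in the gas phase. For the overall step I note a reaction energy that comes to 8.8 kcal/mol between the reactant and the product, each at its lowest located minimum, in electronic energy at M06-2X/def2-TZVP//B3LYP-D3(BJ)/def2-SVP in the gas phase. Set against B3LYP-D3(BJ)/def2-SVP, M06-2X/def2-TZVP//B3LYP-D3(BJ)/def2-SVP raises the barrier, counted from the reactant at its lowest located minimum, by 2.9 kcal/mol; both barriers are in electronic energy in the gas phase.

Then, on the same geometries, the hydrogen shift has a barrier that comes to 42.5 kcal/mol above the reactant at its lowest located minimum, in electronic energy at ωB97X-D/6-311+G(d,p)//B3LYP-D3(BJ)/def2-SVP in the gas phase. The overall step comes with a reaction energy that comes to 8.4 kcal/mol between the reactant and the product, each at its lowest located minimum, in electronic energy at ωB97X-D/6-311+G(d,p)//B3LYP-D3(BJ)/def2-SVP in the gas phase. Set against B3LYP-D3(BJ)/def2-SVP, ωB97X-D/6-311+G(d,p)//B3LYP-D3(BJ)/def2-SVP raises the barrier, counted from the reactant at its lowest located minimum, by 1.4 kcal/mol; both barriers are in electronic energy in the gas phase.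

The last single point on those geometries yields a barrier that comes to 43.2 kcal/mol above the reactant at its lowest located minimum, in electronic energy at ωB97X-D/def2-TZVP//B3LYP-D3(BJ)/def2-SVP in the gas phase. The two ends of the step are separated by a reaction energy that comes to 9.2 kcal/mol between the reactant and the product, each at its lowest located minimum, in electronic energy at ωB97X-D/def2-TZVP//B3LYP-D3(BJ)/def2-SVP in the gas phase. Set against B3LYP-D3(BJ)/def2-SVP, ωB97X-D/def2-TZVP//B3LYP-D3(BJ)/def2-SVP raises the barrier, counted from the reactant at its lowest located minimum, by 2.1 kcal/mol; both barriers are in electronic energy in the gas phase.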